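`c1ccc(O/[C:8](=[CH:6]/[CH:4]=[CH2:3])[CH:2]=[CH2:1])cc1>>c1ccc(O[C:8]2=[CH:2][CH2:1][CH2:3][CH:4]=[CH:6]2)cc1`

`CC(=O)c1ccc(/[C:8](=[CH:6]/[CH:4]=[CH2:3])[CH:2]=[CH2:1])cc1>>CC(=O)c1ccc([C:8]2=[CH:2][CH2:1][CH2:3][CH:4]=[CH:6]2)cc1`

The two reactions drawn here belong to one class: read from left to right, each is a 6 pi electrocyclic ring closure.

Same in both the phenoxy member and the 4-acetylphenyl member: the reactant is an open-chain conjugated triene, a six-carbon chain running C1, C2, C8, C6, C4, C3, with one substituent on C8. C1 and C3, the two chain ends, are terminal methylene carbons. Ring closure joins those two ends: C3-C1 forms, and that is the one new bond as drawn. No bond breaks. Along the chain, C3-C4, C6-C8 and C2-C1 each drops to a single bond; C4-C6 and C8-C2 each rises to a double bond.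

The one thing changed is the group on C8. In the phenoxy member, an oxygen atom links C8 to an unsubstituted benzene ring. In the 4-acetylphenyl member, C8 is bonded directly to a benzene ring carbon, and the acetyl group sits para to that attachment point. C8 is neither end of the new bond, but it is an atom of the reacting chain: its neighbours are C2 and C6, and C2 is bonded to C1, one end of the new bond. Nothing inside either group changes as drawn.

Each product is a six-membered carbocycle, a cyclohexadiene with two conjugated ring double bonds and the group still attached at a ring carbon of the diene. C1 and C3 are now its two adjacent ring methylene carbons.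

The kind of energy and the medium stay the same throughout: electronic energy, in the gas phase; two barriers that lie 1.0 kcal/mol or less apart count as too close to call; the two barriers have the same kind of zero: the reactant at its lowest located minimum; both levels use one set of geometries, optimised at B3LYP-D3(BJ)/def2-SVP.

The phenoxy member's barrier stands at 27.9 kcal/mol and the 4-acetylphenyl member's at 26.6 kcal/mol at B3LYP-D3(BJ)/def2-SVP: the two lie 1.3 kcal/mol apart, and the 4-acetylphenyl member has the lower barrier.

The barriers at ωB97M-V/def2-TZVP are 30.2 kcal/mol for the phenoxy member and 29.2 kcal/mol for the 4-acetylphenyl member; with 1.0 kcal/mol between the two, the barriers are too close to call.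

Set against B3LYP-D3(BJ)/def2-SVP, ωB97M-V/def2-TZVP moves the phenoxy member's barrier by +2.3 kcal/mol and the 4-acetylphenyl member's by +2.6 kcal/mol; the 4-acetylphenyl member's barrier less the phenoxy member's makes a gap of -1.3 kcal/mol before the change and of -1.0 kcal/mol after, a move of 0.3 kcal/mol.

Among 146 counted pairs that 97 reactions of the class form, the same change of level moves a barrier by 2.4 kcal/mol in the median and a pair's gap by 0.6 kcal/mol, sizes without sign; eight of ten gaps move by 1.2 kcal/mol or less; of the 92 pairs with a called gap at B3LYP-D3(BJ)/def2-SVP the order is the same at ωB97M-V/def2-TZVP for 54, the other way round for none and too close to call for 38; the class's count takes in this pair too.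

Should a further pair of this class come up, what the gap is at B3LYP-D3(BJ)/def2-SVP serves as the estimate at ωB97M-V/def2-TZVP, and eight of ten stay within 1.2 kcal/mol of that; a barrier by itself moves by 2.4 kcal/mol in the median, at least twice as far as a gap (0.6 kcal/mol); these numbers leave aside how near either level comes to the truth.

This pair's own move of the gap, 0.3 kcal/mol, lies within the 1.2 kcal/mol that covers eight cases of ten; the 4-acetylphenyl member has the lower barrier at B3LYP-D3(BJ)/def2-SVP; at ωB97M-V/def2-TZVP the two are too close to call.

How often such an estimate holds was counted on some computed cases of the class; for further cases it may hold less often.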